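I start where the forecaster started, with nothing but the two drawn molecules. The forecaster pictured the three-atom unit of one molecule adding across the carbon-carbon double bond of the other in a single event. Let me fix names before I go on: partner A is `[O-:3][N+:8]#[C:4]c1cccc(F)c1`, which bears O3, C4 and N8, and partner B is `[CH2:2]=[C:5](Cl)C=O`, which bears C2 and C5. The whole step, with labels, is `Fc1cccc([C:4]#[N+:8][O-:3])c1.O=C[C:5](Cl)=[CH2:2]>>O=C[C@:5]1(Cl)[O:3][N:8]=[C:4](c2cccc(F)c2)[CH2:2]1`.

I read the drawing. C4 carries the fluorophenyl ring and is joined to N8, and N8 is joined to O3. On the other side, C2 is a plain methylene end. C5 bears the chlorine and the formyl group. C4-C2 forms. O3-C5 forms. The product ring holds O3, N8, C4, C2 and C5, five atoms as drawn.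

Now the forecaster's reasoning, kept short. The forecaster thought that the formyl group would leave the alkene short of electrons. It reasoned that the main donation would therefore run from the three-atom unit into the empty orbital of the alkene. The forecaster assumed that this orbital would weigh most heavily on the methylene carbon. So the carbon-carbon bond was expected to be the tighter of the two forming bonds at the saddle point, and the carbon-oxygen bond was expected to be the longer one. Both distances were expected to remain long against the finished bonds, so the forecaster concluded that the transition state would come early on the path. On the barrier, the forecaster argued that additions of this kind to such an alkene should be quick. It reasoned that the formyl group would help, and that the chlorine and the s-cis arrangement would cost next to nothing. The starting complex was expected to lie somewhat below the free molecules.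

That is the forecast. I turn to the calculation, geometry first.

The carbon-carbon contact is my opening question. The optimised saddle point has C4-C2 at 2.13 Å at the transition state, against C4-C2 at 1.51 Å at the product end of the path. For this distance, the blind forecast of 2.18 Å for C4-C2 at the transition state was 0.05 Å too long, which counts as a hit.

Next the carbon-oxygen contact. Here I find O3-C5 at 2.48 Å, and the finished ring has O3-C5 at 1.41 Å at the product end of the path. The blind forecast of 2.48 Å for O3-C5 at the transition state was exactly right, which counts as a hit.

The reacting atoms form a ring of five atoms at this point, with the formyl group s-cis to the reacting C2-C5 double bond. The vibration that carries the system over the top is a single imaginary frequency of 378i cm-1. Within that motion, C4-C2 makes up 74% of the stretching of the two forming bonds in the imaginary mode.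

How far have the bonds come? I need a convention before I quote anything: the charges are IAO charges and the bond orders are of Wiberg's kind, in the IAO basis, at B3LYP-D3(BJ)/def2-SVP. With that settled, C4-C2 has made 33% of its change in bond order at the transition state, and O3-C5 has made 15% of its change in bond order. One figure covers both: on average the two forming bonds stand at 24% of their change in bond order. As to where the saddle point sits on the path, the blind forecast that the transition state would be early holds: the transition state is early.

I also want to see the electrons move. The orbitals offer a gap of 4.3 eV from the HOMO of partner A to the LUMO of partner B at B3LYP-D3(BJ)/def2-SVP and a gap of 5.8 eV from the HOMO of partner B to the LUMO of partner A at B3LYP-D3(BJ)/def2-SVP. At the saddle point, partner A has given up 0.04 e of charge at the transition state.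

Now energies. The convention comes once: what follows is enthalpy at M06-2X/def2-TZVP on geometries from B3LYP-D3(BJ)/def2-SVP in the gas phase wherever nothing else is named, with each barrier counted from the complex of the two partners. I look at the cost of bending each molecule into shape. The 15.4 kcal/mol of electronic energy to distort partner A, the 4.0 kcal/mol of electronic energy to distort partner B and the electronic interaction energy of -14.7 kcal/mol between them add up to the barrier of 4.7 kcal/mol in electronic energy above the separated molecules at B3LYP-D3(BJ)/def2-SVP in the gas phase.

What lies at the end of the path? The ring closure comes with a reaction energy in enthalpy between the minima at the two ends of the path at M06-2X/def2-TZVP//B3LYP-D3(BJ)/def2-SVP in the gas phase that comes to -39.0 kcal/mol.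

The climb itself is what remains. The computed path has a barrier in enthalpy above the complex of the two partners at M06-2X/def2-TZVP//B3LYP-D3(BJ)/def2-SVP in the gas phase that comes to 18.4 kcal/mol. Set against that number, the blind forecast of 13.5 kcal/mol for the barrier in enthalpy above the complex of the two partners at M06-2X/def2-TZVP//B3LYP-D3(BJ)/def2-SVP in the gas phase was 4.9 kcal/mol too low.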